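Start with the drawing: `Fc1ccc(/[CH:5]=[CH:4]/[CH2:1][B:2]2OCCO2)cc1>>Fc1ccc([C@H:5]([CH:4]=[CH2:1])[B:2]2OCCO2)cc1`. On the left, B2 carries two ring oxygens and sits on C1, a methylene end. C1 is joined to C4, C4 is double-bonded to C5, and C5 bears the fluorophenyl ring. And on the right, what has moved? B2 now sits on C5, beside that same ring, and C1 has become the vinyl end. The B2-C1 bond breaks and a new B2-C5 bond forms, while C1-C4 rises to a double bond and C4-C5 drops to a single bond. As drawn, from left to right, this step is a 1,3-borotropic shift of an allylboron compound.

What could you reason from the structures alone? The forecaster pictured boron bridging C1 and C5 in one passage through a cyclic arrangement. It reasoned that the empty orbital on boron would allow the shift. It reasoned that the ring oxygens would donate into that orbital and make the bridge cost more. The forecaster judged the height of the barrier from these points. The forecaster reasoned that the reactant would gain strongly from a double bond conjugated with the aryl ring. The product would have an unconjugated terminal vinyl group and boron on a benzylic carbon. It thought that this bond should repay the lost conjugation only in part, so the product should lie above the reactant.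

So how high is the climb? What follows is electronic energy at ωB97M-V/def2-TZVP on geometries from B3LYP-D3(BJ)/def2-SVP in the gas phase wherever nothing else is named, with each barrier counted from the reactant at its lowest located minimum. The calculation finds a 40.5 kcal/mol barrier in electronic energy above the reactant at its lowest located minimum at ωB97M-V/def2-TZVP//B3LYP-D3(BJ)/def2-SVP in the gas phase. The blind forecast of 31.0 kcal/mol for the barrier in electronic energy above the reactant at its lowest located minimum at ωB97M-V/def2-TZVP//B3LYP-D3(BJ)/def2-SVP in the gas phase came out 9.5 kcal/mol too low.

Now, what do you mean by the barrier? Take zero-point energy next: you arrive at a 39.4 kcal/mol barrier in electronic energy with zero-point energy above the reactant at its lowest located minimum at ωB97M-V/def2-TZVP//B3LYP-D3(BJ)/def2-SVP in the gas phase. The enthalpy of activation is the heat taken up at constant pressure in going from the reactant to the saddle point. For that kind of energy you have a 38.8 kcal/mol barrier in enthalpy above the reactant at its lowest located minimum at ωB97M-V/def2-TZVP//B3LYP-D3(BJ)/def2-SVP in the gas phase. Harmonic free energy brings a 42.2 kcal/mol barrier in free energy (harmonic, 1 atm) above the reactant at its lowest located minimum at ωB97M-V/def2-TZVP//B3LYP-D3(BJ)/def2-SVP in the gas phase. On the other standard state you read a 42.2 kcal/mol barrier in free energy (harmonic, 1 M) above the reactant at its lowest located minimum at ωB97M-V/def2-TZVP//B3LYP-D3(BJ)/def2-SVP in the gas phase. Turn to the treatment of the low modes, and the computed value is a 40.8 kcal/mol barrier in free energy (low modes after Grimme, 1 atm) above the reactant at its lowest located minimum at ωB97M-V/def2-TZVP//B3LYP-D3(BJ)/def2-SVP in the gas phase. Its partner on the other standard state is a 40.8 kcal/mol barrier in free energy (low modes after Grimme, 1 M) above the reactant at its lowest located minimum at ωB97M-V/def2-TZVP//B3LYP-D3(BJ)/def2-SVP in the gas phase.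

Now keep the geometries and vary the level. With the saddle point and the minima on both sides kept as optimised at B3LYP-D3(BJ)/def2-SVP, the barrier in electronic energy above the reactant at its lowest located minimum in the gas phase comes to 42.1 kcal/mol at B3LYP-D3(BJ)/def2-SVP, 43.2 kcal/mol at B3LYP-D3(BJ)/6-31G(d), 38.2 kcal/mol at M06-2X/6-31G(d), 38.9 kcal/mol at PBE0-D3(BJ)/def2-TZVP and 40.5 kcal/mol at ωB97M-V/def2-TZVP. Begin from the level of the geometries: going from B3LYP-D3(BJ)/def2-SVP to B3LYP-D3(BJ)/6-31G(d)//B3LYP-D3(BJ)/def2-SVP, in electronic energy in the gas phase, raises the barrier, counted from the reactant at its lowest located minimum, by 1.1 kcal/mol. Next, going from B3LYP-D3(BJ)/def2-SVP to M06-2X/6-31G(d)//B3LYP-D3(BJ)/def2-SVP, in electronic energy in the gas phase, lowers the barrier, counted from the reactant at its lowest located minimum, by 4.0 kcal/mol. Likewise, going from B3LYP-D3(BJ)/def2-SVP to PBE0-D3(BJ)/def2-TZVP//B3LYP-D3(BJ)/def2-SVP, in electronic energy in the gas phase, lowers the barrier, counted from the reactant at its lowest located minimum, by 3.2 kcal/mol.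

Where does the step lead? The path shows a reaction energy of 6.0 kcal/mol in electronic energy between the minima at the two ends of the path at B3LYP-D3(BJ)/def2-SVP in the gas phase. You also find a reaction energy of 4.4 kcal/mol in electronic energy between the minima at the two ends of the path at ωB97M-V/def2-TZVP//B3LYP-D3(BJ)/def2-SVP in the gas phase. The calculation adds a reaction energy of 4.4 kcal/mol in electronic energy between the separate, relaxed molecules of the two sides at ωB97M-V/def2-TZVP//B3LYP-D3(BJ)/def2-SVP in the gas phase. The blind forecast of 3.5 kcal/mol for the reaction energy in electronic energy between the separate, relaxed molecules of the two sides at ωB97M-V/def2-TZVP//B3LYP-D3(BJ)/def2-SVP in the gas phase came out 0.9 kcal/mol too low, which counts as a hit.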